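Question: what does this step join to what, atom by atom, and what sits at its reacting atoms?

The drawing `CC(=O)[N-:8]/[N+:2](C)=[N:5]/C1CC1.Br[C:1]#[CH:7]>>CC(=O)[N:8]1[N:2](C)[N:5](C2CC2)[CH:7]=[C:1]1Br` carries an acetyl group on N8, a methyl group on N2 and a cyclopropyl group on N5, and on the alkyne a bromine atom on C1 and a hydrogen atom on C7. The step drawn here, read from left to right, is a 1,3-dipolar cycloaddition of an azimine to an alkyne.

On the left stands an open chain of three nitrogen atoms, N8, N2 and N5: N8 bears a formal negative charge, N2 bears a formal positive charge, and N2 is drawn doubly bonded to N5. Its partner is bromoacetylene, a terminal alkyne with C1 and C7 joined by a triple bond. On the right stands one molecule, a five-membered ring of three nitrogen atoms and two carbon atoms, drawn with no formal charges. Two bonds form. The new bond N5-C7 joins the nitrogen bearing the cyclopropyl group to the carbon bearing hydrogen, and the new bond N8-C1 joins the nitrogen bearing the acetyl group to the carbon bearing bromine. N5-N2 drops to a single bond, and C7-C1 is drawn as a double bond in the product.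

Only the level of the energy changes: the geometries are those of B3LYP-D3(BJ)/def2-SVP; the comparison is of electronic energies in the gas phase; by reaction energy is meant the difference between the separate, relaxed molecules of the two sides. This step's reaction energy reads -66.1 kcal/mol at B3LYP-D3(BJ)/def2-SVP and -57.0 kcal/mol at B3LYP-D3(BJ)/def2-TZVP: a shift of +9.1 kcal/mol. Among the 413 steps counted for this class, the shift has its median at +9.5 kcal/mol; +7.8 kcal/mol to +11.4 kcal/mol holds eight of ten; this step, one of those counted, lies inside that span. With a further step of this class in hand, add 9.5 kcal/mol to the value at B3LYP-D3(BJ)/def2-SVP, and the result estimates its reaction energy at B3LYP-D3(BJ)/def2-TZVP, with a margin of 1.9 kcal/mol, that span's farthest reach from its median; what the margin covers is the shift's spread among the counted steps, not the error of either level. On this step: -66.1 kcal/mol plus 9.5 kcal/mol gives -56.6 kcal/mol; the value computed at B3LYP-D3(BJ)/def2-TZVP is -57.0 kcal/mol, a gap of 0.4 kcal/mol, inside the margin.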